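I begin with the drawn structures: `O=C1[C@@H](c2ccccc2)CCN1CC#C[CH2:1][N:4]1CCCC1.O=C1c2ccccc2C(=O)[N:2]1[O:5]>>O=C1[C@@H](c2ccccc2)CCN1CC#C[CH:1][N:4]1CCCC1.O=C1c2ccccc2C(=O)[N:2]1[OH:5]`. On the left stands the substrate. It has a five-membered ring with a carbonyl group and a phenyl group. The ring nitrogen is joined through a methylene group to an alkyne. At the far end of the alkyne sits C1, which carries H1 and N4, the nitrogen of a pyrrolidine ring. Beside it stands the phthalimide oxyl, with O5 on N2, and N2 lies between two carbonyl groups. On the right, the former H1 sits on O5 and C1 has lost it. So C1-H1 breaks and H1-O5 forms. I commit to that reading.

Read left to right, the step is a hydrogen atom transfer to the phthalimide N-oxyl radical.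

Now I set out the forecast, before any number. The forecaster was given the structures, the bonds that change, the method and what was asked, but no number. The forecaster reasoned that C1-H1 was doubly activated. The lone pair on N4 should stabilize the developing radical at C1, and the alkyne should delocalize it. The forecaster expected the broken bond to be clearly weaker than the new oxygen-hydrogen bond. The forecaster argued that the oxyl oxygen would be strongly electrophilic. Charge transfer from the amine toward the oxyl should help the barrier further. The forecaster judged that the free energy barrier would stay close to the electronic one. The forecaster expected an exothermic step with a somewhat early transition state. It pictured the hydrogen slightly nearer to C1 than to O5.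

I turn to the calculation. The source of the geometries and energies is OrbMol v2, which is a neural network potential. The potential approximates ωB97M-V with def2-TZVPD. Electronic energies were corrected by a small network taught on similar steps at the potential's target DFT level. For everything below, barriers are counted from the partners' complex, as gas-phase free energy (Grimme's treatment of low modes, at 298 K and 1 atm).

I weigh the two sides of the step. The step carries a -8.0 kcal/mol reaction energy, between the two end minima, where the products remain together as one complex.

Now the climb. This step has a barrier that comes to 9.4 kcal/mol. The blind forecast of 7.0 kcal/mol for the barrier lay 2.4 kcal/mol too low. The start is one located arrangement of the partners, in one conformer, which need not be the lowest.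

Next I go through the bonds around the moving hydrogen. For C1-N4 I note C1-N4 at 1.45 Å at the path's reactant end, C1-N4 measuring 1.40 Å in the transition state and C1-N4 measuring 1.36 Å at the path's product end. For N2-O5 I note N2-O5 at 1.25 Å at the reactant end of the path, N2-O5 measuring 1.31 Å at the saddle and N2-O5 measuring 1.36 Å at the end of the path.

I take the breaking bond now. The reactant shows C1-H1 at 1.10 Å in the path's first minimum. The saddle point shows C1-H1 at 1.22 Å. The guess of 1.25 Å for C1-H1 came out 0.03 Å too long.

The forming bond remains. The product shows H1-O5 at 0.98 Å at the product end. The saddle point shows H1-O5 measuring 1.42 Å. The forecast of 1.30 Å for H1-O5 lay 0.12 Å too short. Thermal terms come from the potential without the correction.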